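Three of the four carbons that will join carry a group. The diene `CS/[CH:3]=[CH:5]/[CH:2]=[CH2:7]` has a methylthio group on its terminal carbon C3, and its other terminus, C7, is a bare methylene end. Between them lie C5 and C2, the inner carbons of the diene. The alkyne `O=[N+]([O-])[C:9]#[C:1]C(F)(F)F` has a nitro group on C9 and a trifluoromethyl group on C1. Each diene terminus can bond to either alkyne carbon, and a ring of six carbons closes either way. That is the fork. On the ortho path, `CS/[CH:3]=[CH:5]/[CH:2]=[CH2:7].O=[N+]([O-])[C:9]#[C:1]C(F)(F)F>>CS[C@@H:3]1[CH:5]=[CH:2][CH2:7][C:1](C(F)(F)F)=[C:9]1[N+](=O)[O-]`, C7-C1 forms and C3-C9 forms, which places the nitro-bearing ring carbon next to the sulfur-bearing ring carbon. On the meta path, `CS/[CH:3]=[CH:5]/[CH:2]=[CH2:7].O=[N+]([O-])[C:9]#[C:1]C(F)(F)F>>CS[C@@H:3]1[CH:5]=[CH:2][CH2:7][C:9]([N+](=O)[O-])=[C:1]1C(F)(F)F`, the pairing is crossed: C7-C9 forms and C3-C1 forms, and the trifluoromethyl-bearing carbon lands next to the sulfur-bearing carbon. The skeleton changes alike on both paths. C2-C5 rises to a double bond, C7-C2 drops to a single bond, C5-C3 drops to a single bond, and the triple bond C1-C9 becomes the second double bond of the ring.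

The forecaster reasoned that the sulfur would make the diene electron-rich and that the two groups on the alkyne would make it a very electron-poor partner. It reasoned that a donor at C3 would put the largest diene coefficient on C7. It argued that the nitro group would be the stronger acceptor and would polarize the triple bond toward C1. The forecaster thought that the trifluoromethyl group would pull the opposite way with a weak effect. The forecaster reasoned that C7 would pair with C1 and that C3 would pair with C9. It reasoned that positive charge at C3 would find the sulfur beside it and that negative charge on C9 would find the nitro group beside it. It argued that the meta path would place negative charge beside the weaker acceptor. The forecaster expected that the ortho path would have the lower barrier. The forecaster judged that the competing pull of the trifluoromethyl group and the nearness of the nitro group to the methylthio-bearing carbon would blunt that preference.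

The level is ωB97M-V/def2-TZVP//B3LYP-D3(BJ)/def2-SVP in the gas phase, the energies are given in electronic energy and a barrier is counted from the separated molecules, unless something else is named. The blind forecast that the ortho path would have the lower barrier holds: the barrier in electronic energy above the separated molecules at ωB97M-V/def2-TZVP//B3LYP-D3(BJ)/def2-SVP in the gas phase on the meta path, 6.7 kcal/mol, is higher than that on the ortho path, 3.7 kcal/mol. On the size of the separation, the blind forecast of 2.5 kcal/mol for the gap by which the ortho path would lie below the other, both barriers taken in electronic energy above the separated molecules at ωB97M-V/def2-TZVP//B3LYP-D3(BJ)/def2-SVP in the gas phase, came out 0.5 kcal/mol too small, which counts as a hit. In the calculation, the barrier in electronic energy above the separated molecules at ωB97M-V/def2-TZVP//B3LYP-D3(BJ)/def2-SVP in the gas phase of the ortho path lies 3.0 kcal/mol below that of the meta path. With both barriers in hand, the ortho path is favoured over the meta path, of the paths computed.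

The two products share one ring skeleton and differ in the places of the nitro and trifluoromethyl groups. For the overall step, the reaction energy in electronic energy between the separate, relaxed molecules of the two sides at ωB97M-V/def2-TZVP//B3LYP-D3(BJ)/def2-SVP in the gas phase on the meta path, -85.8 kcal/mol, and that on the ortho path, -86.4 kcal/mol, are about the same.

The next question is how far each pair of new bonds has come at its saddle point. For this, by bond order is meant the Wiberg bond order in the IAO basis, at B3LYP-D3(BJ)/def2-SVP. The transition state is early in both paths. On the ortho path, C7-C1 stands at 28% of its change in bond order at the ortho transition state, while C3-C9 stands at 7% of its change in bond order. At the ortho transition state, C7-C1 is further along than C3-C9, and the two forming bonds have made 17% of their change in bond order on average at the ortho transition state. The meta path has its own pair: C7-C9 stands at 27% of its change in bond order at the meta transition state, and C3-C1 stands at 13% of its change in bond order. The two forming bonds have made 20% of their change in bond order on average. Side by side, the mean share of their change in bond order that the two forming bonds have made at the meta transition state, 20%, and that at the ortho transition state, 17%, are about the same. The two new bonds of each path can also be set against each other through the synchronicity, and the synchronicity at the ortho transition state, 0.39, is smaller than that at the meta transition state, 0.66. The geometry's own level supplies a second pair of barriers: the barrier in electronic energy above the separated molecules at B3LYP-D3(BJ)/def2-SVP in the gas phase on the ortho path, -4.5 kcal/mol, is lower than that on the meta path, 0.0 kcal/mol.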